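In `C[c:8]1nc[cH:5][n:7][n:6]1.CCO[C:3]#[CH:1]>>CCO[c:3]1[c:8](C)nc[cH:5][cH:1]1.[N:7]#[N:6]` two bonds have to be made and two broken: C8-C3 and C5-C1 form, C8-N6 and N7-C5 break. The triazine ring on the left is six-membered, with N6 and N7 as neighbours and a methyl group on C8. The alkyne carries an ethoxy group on C3, and C1 bears a hydrogen. N6 and N7 stay joined to each other and leave as `[N:7]#[N:6]`. In the new six-membered ring of `CCO[c:3]1[cH:1][cH:5]cn[c:8]1C`, C3 and C1 stand where N6 and N7 stood, and the ethoxy-bearing C3 is bonded to C8, which keeps its methyl group.

Where was the saddle point of this step located? The saddle point and the minima on both sides were optimised at B3LYP-D3(BJ)/def2-SVP. The energies at M06-2X/def2-TZVP and at PBE0-D3(BJ)/def2-TZVP are single points on those geometries.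

What kind of step does the path describe?

The step drawn here, read from left to right, is a Diels-Alder reaction of a triazine or pyridazine with an alkyne in which dinitrogen leaves in the same kinetic step. From the saddle point the path followed at this level leads down to the aromatic ring and dinitrogen and passes the bicyclic adduct's geometry without stopping at a minimum.

How high is the saddle point at each of the three levels? How much energy lies between the two sides of the reaction at each of them? And by how much does each single-point barrier differ from the barrier at the geometry's own level? For the energies that answer these questions, unless something else is named, an energy here is an electronic energy at B3LYP-D3(BJ)/def2-SVP in the gas phase and a barrier is counted from the separated molecules.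

Take the barrier to begin with. The optimised saddle point carries a barrier of 19.5 kcal/mol in electronic energy above the separated molecules at B3LYP-D3(BJ)/def2-SVP in the gas phase. The first of the single points yields a barrier of 24.1 kcal/mol in electronic energy above the separated molecules at M06-2X/def2-TZVP//B3LYP-D3(BJ)/def2-SVP in the gas phase. The second of them yields a barrier of 19.7 kcal/mol in electronic energy above the separated molecules at PBE0-D3(BJ)/def2-TZVP//B3LYP-D3(BJ)/def2-SVP in the gas phase.

Now the two sides of the reaction. The optimised minima give a reaction energy that comes to -106.0 kcal/mol in electronic energy between the separate, relaxed molecules of the two sides at B3LYP-D3(BJ)/def2-SVP in the gas phase. The first of the single points yields a reaction energy that comes to -106.6 kcal/mol in electronic energy between the separate, relaxed molecules of the two sides at M06-2X/def2-TZVP//B3LYP-D3(BJ)/def2-SVP in the gas phase. The second of them yields a reaction energy that comes to -105.8 kcal/mol in electronic energy between the separate, relaxed molecules of the two sides at PBE0-D3(BJ)/def2-TZVP//B3LYP-D3(BJ)/def2-SVP in the gas phase.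

What separates each single-point barrier from the barrier at the geometry's own level? From B3LYP-D3(BJ)/def2-SVP to M06-2X/def2-TZVP//B3LYP-D3(BJ)/def2-SVP the barrier, counted from the separated molecules, rises by 4.6 kcal/mol; both barriers are in electronic energy in the gas phase. From B3LYP-D3(BJ)/def2-SVP to PBE0-D3(BJ)/def2-TZVP//B3LYP-D3(BJ)/def2-SVP the barrier, counted from the separated molecules, moves by 0.2 kcal/mol: the two values count as about the same; both barriers are in electronic energy in the gas phase.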